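Notes to self, reading the drawing of `C=C([N:6]=[C:3]=C)[N:7](C)C>>C=C1[N:6]=[C:3]([CH2-])[N+:7]1(C)C`: C3 carries a terminal methylene group and a double bond to N6, and N7 carries two methyl groups. The bonds that change in this step: a carbon-nitrogen bond forms and a carbon-carbon double bond becomes a single bond; the members of its class, steps that start from one molecule, drawn from a public data set and recomputed here, share this pattern. The class takes in which changing bonds share an atom and leaves out all else in a structure; in size the members go up to 10 non-hydrogen atoms. The reactant is an open chain with no ring and no formal charge anywhere in its drawing. C3 is the middle carbon of a cumulated unit, with a double bond to N6 on one side and a double bond to the terminal methylene on the other. N6 links C3 to an unlabelled vinyl carbon. That vinyl carbon bears a terminal methylene of its own and also N7, a tertiary amine nitrogen. Along the chain, N6 and the vinyl carbon lie between N7 and C3. The new bond is N7-C3, from the amine nitrogen to the middle carbon of the cumulated unit. What is new in the product is a four-membered ring of two carbons and two nitrogens, with an exocyclic methylene on one ring carbon. N7 now bears four bonds to carbon and a formal positive charge. C3 now bears a methylene group, joined by a single bond and carrying a formal negative charge. The geometries come from B3LYP-D3(BJ)/def2-SVP; the barriers, electronic energies in the gas phase, count from the minimum at the reactant end of the path. The barrier of this step: 32.1 kcal/mol at B3LYP/def2-SVP; 31.0 kcal/mol at B3LYP-D3(BJ)/def2-SVP; the move, -1.1 kcal/mol. That move has a median of -0.4 kcal/mol in its class (96 steps computed alike) and runs from -1.3 kcal/mol to +0.4 kcal/mol in eight of ten: this step lies inside that span. The class's median move is small, -0.4 kcal/mol, so it is the allowance that counts; the barrier at B3LYP-D3(BJ)/def2-SVP of a next step computed alike is estimated by its barrier at B3LYP/def2-SVP with the class's median added, give or take 0.9 kcal/mol: of the steps counted, eight of ten or more bear that out. Two distances for this step: 1.1 kcal/mol between its barriers at B3LYP/def2-SVP and at B3LYP-D3(BJ)/def2-SVP as they stand, 0.7 kcal/mol once the median is added (31.7 kcal/mol): the latter is within the allowance. The 96 steps counted include this step.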